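`Br[c:1]1[cH:9][cH:5]o[cH:2]1.COC(=O)[C:4](F)=[CH2:6]`

When a bromine takes the place of a fluorine on C4, what happens to the barrier, and which new bond at the transition state goes with it?

Here is the pair. Both reactions start from the diene `Brc1ccoc1`. The fluoro member brings it together with `C=C(F)C(=O)OC`, the bromo member with `C=C(Br)C(=O)OC`, and you can read the atom labels off `Br[c:1]1[cH:9][cH:5]o[cH:2]1.COC(=O)[C:4](F)=[CH2:6]>>COC(=O)[C@:4]1(F)[C@H:2]2O[C@H:5]([CH:9]=[C:1]2Br)[CH2:6]1`.

Go through those labels with me. C2 is the ring carbon between the oxygen and C1, and C1 holds the bromine of the diene. C5 is the ring carbon on the other side of the oxygen. On the alkene, C4 holds the ester group and the halogen, and C6 is the methylene end. Two bonds form: C5-C6 and C2-C4. Where does the change sit? On C4 itself, an atom that gains a bond. C6 is its neighbour.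

That leaves three open questions for you. Does the barrier move at all? Does the bond at C4 respond, the one that touches the group directly? And does C5-C6, next door, respond too?

Take the barrier now. What follows is electronic energy at ωB97M-V/def2-TZVP on geometries from B3LYP-D3(BJ)/def2-SVP in the gas phase wherever nothing else is named, with each barrier counted from the separated molecules. The calculation finds that from the fluoro member to the bromo member the barrier in electronic energy above the separated molecules at ωB97M-V/def2-TZVP//B3LYP-D3(BJ)/def2-SVP in the gas phase goes down by 2.3 kcal/mol, from 19.4 kcal/mol to 17.1 kcal/mol.

Now look at each transition state, beginning at the atom that carries the group. How long is C2-C4 in each? In the optimised structures, C2-C4 at the transition state of the bromo member, 2.45 Å, is longer than that bond at the transition state of the fluoro member, 2.29 Å. Bond orders are Wiberg bond orders in the IAO basis, at B3LYP-D3(BJ)/def2-SVP. How far has C2-C4 come, then? The share of its change in bond order that C2-C4 has made at the transition state of the fluoro member, 34%, is larger than that at the transition state of the bromo member, 28%.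

Turn to the neighbouring atom, C6, and its bond to C5. C5-C6 at the transition state of the fluoro member, 1.97 Å, is longer than that bond at the transition state of the bromo member, 1.91 Å. On bond order, the share of its change in bond order that C5-C6 has made at the transition state of the fluoro member, 54%, and that at the transition state of the bromo member, 58%, are about the same.

Inside each structure, how do the two bonds compare? C5-C6 at the transition state of the fluoro member, 1.97 Å, is shorter than C2-C4, 2.29 Å. C5-C6 at the transition state of the bromo member, 1.91 Å, is shorter than C2-C4, 2.45 Å, and at the transition state of the bromo member, C2-C4 is less advanced than C5-C6. Along the path, the transition state is central in both members.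

Where does each step end? As computed, the reaction energy in electronic energy between the separate, relaxed molecules of the two sides at ωB97M-V/def2-TZVP//B3LYP-D3(BJ)/def2-SVP in the gas phase for the fluoro member, -16.9 kcal/mol, and that for the bromo member, -17.8 kcal/mol, are about the same.

Which distance at the transition state goes along with the barrier in this pair?

In this pair the lower barrier in electronic energy above the separated molecules at ωB97M-V/def2-TZVP//B3LYP-D3(BJ)/def2-SVP in the gas phase goes with the shorter C5-C6 distance at the transition state.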